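The forecaster could see the two drawn structures, the bonds that change and the kind of quantity that was asked for; it could see no energy, no length and no geometry of the saddle point. The reactant is `[H]/N=[C:5]1\[NH:1][C:3]1(C=C)[CH2:4]C`, the product `[H]/N=[C:5](\[C:3](C=C)=[N:1]\[H])[CH2:4]C`. As drawn, the reactant holds a ring of three atoms, N1, C3 and C5. C5 carries a nitrogen atom outside the ring, joined to it by a double bond. C3 carries a vinyl group and an ethyl group, and the ethyl group is attached through its methylene carbon C4. In the product the ring is open: N1 and C5 are no longer bonded, the ethyl group stands on C5, and C3 is joined to N1 by a double bond. Three bonds are therefore made or lost between the two drawings. C5-N1 breaks, C4-C3 breaks, and C4-C5 forms. The four reacting atoms, N1, C3, C4 and C5, make up a ring of four atoms at the transition state.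

The forecaster reasoned that opening the small ring and creating two neighbouring carbon-nitrogen double bonds next to the vinyl group should release much energy. The forecaster thought that an alkyl group would be a poor migrating group, and that the electrons of the breaking ring bond would have to be handed to the new carbon-carbon bond while C4 bridges C3 and C5. The forecaster argued that the outer nitrogen atom on C5 would take up electron density and that the vinyl group would support positive character growing on C3. The forecaster concluded that the barrier should therefore stay under that of an unassisted alkyl shift. For the geometry it expected the ring bond to be stretched markedly and the new bond to be partly made, with C4 bridging its two carbon neighbours about evenly. The forecaster judged that breaking and making would be advanced to a like degree, so that the transition state should be central.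

The geometry of the saddle point comes next: the calculation gives lengths of 1.97 Å for C4-C3 and 2.35 Å for C5-N1 and 2.26 Å for C4-C5 at the transition state. On the meaning of the electronic descriptors, the charges are IAO charges and the bond orders are of Wiberg's kind, in the IAO basis, at B3LYP-D3(BJ)/def2-SVP on the data set's geometries. In these terms the calculation gives C4-C3 with a bond order of 0.43 at the transition state, C5-N1 with a bond order of 0.20 and C4-C5 with a bond order of 0.28. The fourth bond of the reacting ring appears as C3-N1 with a bond order of 1.44. On how far each bond has come: C5-N1 has made 83% of its change in bond order, and C4-C5 has made 28% of its change in bond order. For the third of the three, C4-C3 has made 56% of its change in bond order. Breaking is thus ahead of making, whereas the forecaster expected them to be advanced to a like degree. Over the whole set, the three forming and breaking bonds have made 56% of their change in bond order on average. The charges at the two atoms of the opened ring bond come out as -0.66 e on N1 and 0.24 e on C5.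

The question of height needs a convention: unless something else is named, an energy here is an electronic energy at B3LYP-D3/TZVP in the gas phase, and a barrier is counted from the reactant as the data set optimised it on its own. The RGD1 data set reports no path followed from this saddle point at a DFT level; it assigned the saddle point to this reaction with a trained classifier; the energies, at B3LYP-D3/TZVP, are the set's own, and the bond orders and charges are ours, at B3LYP-D3(BJ)/def2-SVP on the set's geometries. The data set lists this step in the opposite direction: the side told here as the reactant is the one that it lists as the product, and the barrier told here is counted from the data set's own energies of the saddle point and of that side. For the step as told here the calculation gives a 61.7 kcal/mol barrier in electronic energy at B3LYP-D3/TZVP in the gas phase (above the reactant as the data set optimised it on its own). Between the two sides it gives a reaction energy of -23.3 kcal/mol in electronic energy at B3LYP-D3/TZVP in the gas phase (between the molecules of the two sides, each as the data set optimised it on its own). For the way back it gives a reverse barrier in electronic energy at B3LYP-D3/TZVP in the gas phase (above the product as the data set optimised it on its own) that comes to 85.0 kcal/mol.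

The verdicts can now be given item by item. On the ring bond: the blind forecast of 2.20 Å for C5-N1 at the transition state was 0.15 Å too short, which counts as a hit. On the new carbon-carbon bond: the forecast of 2.10 Å for C4-C5 was 0.16 Å too short. On the look of the saddle point: the blind forecast that the transition state would be central holds: the saddle point is central. On the height: the blind forecast of 42.0 kcal/mol for the barrier in electronic energy at B3LYP-D3/TZVP in the gas phase (above the reactant as the data set optimised it on its own) was 19.7 kcal/mol too low.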